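The reactant `C/[CH:2]=[CH:8]/[CH2:4][O:1]/[CH:9]=[CH:3]/C1CC1` is an open chain in which O1 joins two unsaturated fragments. On one side O1 is bonded to the methylene carbon C4, which leads through C8 to C2, and C2 carries a methyl group. On the other side O1 is bonded to C9, whose double-bond partner C3 carries a cyclopropyl ring. Both double bonds are drawn trans. The two chain ends, C2 and C3, are thus each substituted, and they are the atoms that become neighbours in the product `C[C@H:2]([CH:8]=[CH2:4])[C@@H:3](C1CC1)[CH:9]=[O:1]`.

Comparing the two drawings gives the bookkeeping of the step. C3-C2 forms and O1-C4 breaks. C9-O1 rises to a double bond, giving the aldehyde group, and C4-C8 rises to a double bond, giving the terminal vinyl group. C3-C9 drops to a single bond, and C8-C2 drops to a single bond. C2 and C3 end as adjacent stereocentres. The cyclopropyl ring and the methyl group appear unchanged on both sides. At the saddle point the reacting atoms form a ring of six atoms, and the optimised structure has it as a boat.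

The drawings are silent on the height of this saddle point, and a barrier is always a barrier at some stated level. How high is it at the level that produced the geometries, and what do other levels give as single points on those same structures? A convention is needed at this point: what follows is electronic energy at B3LYP-D3(BJ)/def2-SVP in the gas phase wherever nothing else is named, with each barrier counted from the reactant at its lowest located minimum. For the geometry's own level the calculation finds a 28.6 kcal/mol barrier in electronic energy above the reactant at its lowest located minimum at B3LYP-D3(BJ)/def2-SVP in the gas phase, and beside it stands a -13.4 kcal/mol reaction energy in electronic energy between the separate, relaxed molecules of the two sides at B3LYP-D3(BJ)/def2-SVP in the gas phase.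

The remaining levels are taken by name. The closest relative in name yields a 31.5 kcal/mol barrier in electronic energy above the reactant at its lowest located minimum at B3LYP/6-31G(d)//B3LYP-D3(BJ)/def2-SVP in the gas phase. As for the shift, going from B3LYP-D3(BJ)/def2-SVP to B3LYP/6-31G(d)//B3LYP-D3(BJ)/def2-SVP, in electronic energy in the gas phase, raises the barrier, counted from the reactant at its lowest located minimum, by 2.9 kcal/mol. The energy of the step is then a -10.5 kcal/mol reaction energy in electronic energy between the separate, relaxed molecules of the two sides at B3LYP/6-31G(d)//B3LYP-D3(BJ)/def2-SVP in the gas phase.

Next comes a 36.5 kcal/mol barrier in electronic energy above the reactant at its lowest located minimum at ωB97X-D/def2-SVP//B3LYP-D3(BJ)/def2-SVP in the gas phase. Set against the geometry's own level, going from B3LYP-D3(BJ)/def2-SVP to ωB97X-D/def2-SVP//B3LYP-D3(BJ)/def2-SVP, in electronic energy in the gas phase, raises the barrier, counted from the reactant at its lowest located minimum, by 7.9 kcal/mol. The accompanying value for the whole step is a -15.9 kcal/mol reaction energy in electronic energy between the separate, relaxed molecules of the two sides at ωB97X-D/def2-SVP//B3LYP-D3(BJ)/def2-SVP in the gas phase.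

What does the remaining level return? Its single points lead to a 37.0 kcal/mol barrier in electronic energy above the reactant at its lowest located minimum at M06-2X/def2-TZVP//B3LYP-D3(BJ)/def2-SVP in the gas phase, with a -12.8 kcal/mol reaction energy in electronic energy between the separate, relaxed molecules of the two sides at M06-2X/def2-TZVP//B3LYP-D3(BJ)/def2-SVP in the gas phase. For this saddle point, going from B3LYP-D3(BJ)/def2-SVP to M06-2X/def2-TZVP//B3LYP-D3(BJ)/def2-SVP, in electronic energy in the gas phase, raises the barrier, counted from the reactant at its lowest located minimum, by 8.4 kcal/mol.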